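`C/[CH:8]=[CH:5]/[CH2:4][O:3]/[CH:7]=[CH:2]/c1ccccn1>>C[C@@H:8]([CH:5]=[CH2:4])[C@H:2](c1ccccn1)[CH:7]=[O:3]`

On the way to the transition state, is it the ether oxygen between the two alkene arms whose charge changes most toward the negative side?

As drawn, the reactant `C/[CH:8]=[CH:5]/[CH2:4][O:3]/[CH:7]=[CH:2]/c1ccccn1` is an allyl vinyl ether with a methyl group at the allyl terminus and a pyridyl ring at the vinyl terminus. The product `C[C@@H:8]([CH:5]=[CH2:4])[C@H:2](c1ccccn1)[CH:7]=[O:3]` is an aldehyde with a terminal alkene. C2-C8 forms and O3-C4 breaks; the reacting atoms make a ring of six atoms at the transition state, a boat.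

Atom by atom, the IAO charge, at B3LYP-D3(BJ)/def2-SVP, in e at the reactant end of the path, then at the transition state, then at the product end: C2 -0.25, -0.21, -0.16; C7 0.10, 0.17, 0.27; O3 -0.31, -0.43, -0.38; C4 -0.04, -0.13, -0.30; C5 -0.16, -0.17, -0.12; C8 -0.11, -0.04, -0.07.

O3 is the ether oxygen, bonded to the allylic methylene carbon on one side and to a vinyl carbon on the other, and the largest shift toward negative charge among the labelled atoms on the way to the transition state is O3's: 0.12 e.

About half of the shift in charge on the labelled atoms is done by the transition state.

Again reactant end, transition state, product end of the path: the Wiberg orders (IAO basis, at B3LYP-D3(BJ)/def2-SVP) of the bonds that change: C2-C8 0.00, 0.23, 0.93; O3-C4 0.93, 0.32, 0.00; C7-O3 1.12, 1.49, 1.93; C4-C5 1.02, 1.45, 1.97; C2-C7 1.71, 1.40, 0.97; C5-C8 1.92, 1.49, 1.01.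

O3-C4 is the bond from the ether oxygen to the allylic methylene group, and C2-C8 joins the carbon bearing the pyridyl ring to the carbon bearing the methyl group. In the computed bond orders, at the transition state O3-C4, which breaks, has gone through 66% of its change in bond order, the most among the bonds that form or break, and C2-C8, which forms, through 25%, the least.

Over the bonds that form or break (C2-C8 and O3-C4), and not over those that only change their order, the synchronicity at the transition state comes to 0.55; at 1 all of them would have gone through the same share of their change in bond order.

The Wiberg orders of an atom's own changing bonds, summed at the reactant end of the path, then at the transition state, then at the product end: O3 (O3-C4 and C7-O3): 2.05, 1.81, 1.93, with its lowest value at the transition state.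

For the passage of the allyl vinyl ether through the boat-shaped ring of six atoms, the calculation gives a barrier of 35.2 kcal/mol in electronic energy above the reactant at its lowest located minimum at ωB97M-V/def2-TZVP//B3LYP-D3(BJ)/def2-SVP in the gas phase.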